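`[CH:6]#[N+:4][NH-:9].Fc1c(F)c(F)c([C:2]#[CH:8])c(F)c1F>>Fc1c(F)c(F)c(-[c:2]2[cH:6][n:4][nH:9][cH:8]2)c(F)c1F`

`[CH:6]#[N+:4][NH-:9].c1coc([C:2]#[CH:8])n1>>c1coc(-[c:2]2[cH:6][n:4][nH:9][cH:8]2)n1`

Each of the two reactions drawn here, read from left to right, is a 1,3-dipolar cycloaddition of a nitrile imine to an alkyne.

Both reactions start from one and the same nitrile imine, a chain of three heavy atoms. In it C6, bearing one hydrogen, is triply bonded to the positively charged N4, and N4 is singly bonded to N9, which bears one hydrogen and the negative charge. The other partner in both is a terminal alkyne, whose triple bond C2-C8 joins C8, bearing one hydrogen, to C2, bearing the substituent. In each member two bonds form between the partners: C6-C2 and N9-C8. As drawn, no bond breaks; C6-N4 and C2-C8, triple on the left, are ring bonds on the right.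

One group is changed, and it sits directly on C2, an atom of the new C6-C2 bond. In the pentafluorophenyl member it is a benzene ring carrying five fluorine atoms, joined to C2 through its sixth carbon. In the oxazol-2-yl member it is a five-membered ring of three carbons, one nitrogen and one oxygen, joined to C2 through the carbon between the oxygen and the nitrogen. None of the group's own bonds forms or breaks as drawn.

The product of each member is a pyrazole, a five-membered ring of C2, C6, N4, N9 and C8, with its hydrogen on N9 and the group on C2, between C6 and C8.

Gaps of 1.0 kcal/mol or less are left uncalled; the barriers are given at B3LYP-D3(BJ)/def2-SVP, in the gas phase, all of them; no structure is optimised anew for the other kind of energy: geometries and harmonic frequencies are those of B3LYP-D3(BJ)/def2-SVP; the zero of both barriers is the separated molecules; 298.15 K and 1 atm, ideal gas, are the conditions of the free energies; the free energy, unlike the electronic energy, counts that two separate molecules give up free motion to reach one saddle point. In electronic energy the barrier is 5.2 kcal/mol for the pentafluorophenyl member and 2.4 kcal/mol for the oxazol-2-yl member; between the two lies a gap of 2.8 kcal/mol, the oxazol-2-yl member being the lower. For the pentafluorophenyl member the barrier in free energy is 17.3 kcal/mol, for the oxazol-2-yl member it is 14.6 kcal/mol; between the two lies a gap of 2.7 kcal/mol, the oxazol-2-yl member being the lower. From electronic energy to free energy the pentafluorophenyl member's barrier moves by +12.1 kcal/mol and the oxazol-2-yl member's by +12.2 kcal/mol; the oxazol-2-yl member's barrier less the pentafluorophenyl member's makes a gap of -2.8 kcal/mol before the change and of -2.7 kcal/mol after, a move of 0.1 kcal/mol. Across 107 counted pairs of 111 reactions in this class, barriers move by 12.0 kcal/mol in the median, gaps by 0.4 kcal/mol, each taken without its sign; in eight of ten pairs the gap moves by 0.8 kcal/mol at most; of the 50 pairs whose gap is called in electronic energy, the order in free energy is the same in 39, the reverse in none and too close to call in 11; the class's count takes in this pair too. For a further pair of this class, the gap in electronic energy carries over to free energy as it is, within 0.8 kcal/mol in eight cases of ten; a barrier by itself moves by 12.0 kcal/mol in the median, at least twice as far as a gap (0.4 kcal/mol); none of these numbers says how accurate the harmonic treatment is. With 0.1 kcal/mol, the move of this pair's gap lies within the allowance of 0.8 kcal/mol; and the order stands: the lower barrier is the oxazol-2-yl member's in electronic energy and in free energy.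

How often such an estimate holds was counted on some computed cases of the class; for further cases it may hold less often.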